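Two bonds to track in `COC[S-:8].C[S:9][S:7]c1ccccc1Cl>>COC[S:8][S:9]C.Clc1ccccc1[S-:7]`: S8-S9 forms and S9-S7 breaks. In `COC[S-:8]` the formal negative charge stands on S8. In `C[S:9][S:7]c1ccccc1Cl` S9 carries a methyl group and S7 carries the benzene ring, with the chlorine on the ring carbon next to the one bonded to S7. On the product side the formal negative charge stands on S7 in `Clc1ccccc1[S-:7]`, and S8 is bonded to S9 in `COC[S:8][S:9]C`. The step drawn here, read from left to right, is a thiol-disulfide exchange, in which a thiolate attacks one sulfur of a disulfide and the other sulfur leaves as a thiolate. This calculation treats one thiolate anion and one disulfide in a continuum model of the solvent, with no explicit solvent molecule and with no thiol or added base.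

One saddle point connects these two ends. Note to self: how high is it, which kind of energy do I quote for it, and where does the count start?

For everything below, the level is ωB97M-V/def2-TZVP//B3LYP-D3(BJ)/ma-def2-SVP (with p functions on hydrogen) in a conductor-like polarizable continuum model of water, the energies are given in electronic energy and a barrier is counted from the separated molecules, unless something else is named; the geometries were optimised in that medium too. On that footing the saddle point stands at a barrier of 2.4 kcal/mol in electronic energy above the separated molecules at ωB97M-V/def2-TZVP//B3LYP-D3(BJ)/ma-def2-SVP (with p functions on hydrogen) in a conductor-like polarizable continuum model of water.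

What does zero-point energy do to this? The calculation places the saddle point at a barrier of 2.8 kcal/mol in electronic energy with zero-point energy above the separated molecules at ωB97M-V/def2-TZVP//B3LYP-D3(BJ)/ma-def2-SVP (with p functions on hydrogen) in a conductor-like polarizable continuum model of water. Next on the ladder is enthalpy. Here the count comes to a barrier of 3.0 kcal/mol in enthalpy above the separated molecules at ωB97M-V/def2-TZVP//B3LYP-D3(BJ)/ma-def2-SVP (with p functions on hydrogen) in a conductor-like polarizable continuum model of water.

The activation quantity that enters a rate constant is the reversible work of bringing the system from the starting state of the count to the saddle point at constant temperature and pressure. Take the harmonic treatment of the vibrations. That gives a barrier of 14.5 kcal/mol in free energy (harmonic, 1 atm) above the separated molecules at ωB97M-V/def2-TZVP//B3LYP-D3(BJ)/ma-def2-SVP (with p functions on hydrogen) in a conductor-like polarizable continuum model of water. Seen as a shift, going from electronic energy to free energy (harmonic, 1 atm) at B3LYP-D3(BJ)/ma-def2-SVP (with p functions on hydrogen) in a conductor-like polarizable continuum model of water raises the barrier, counted from the separated molecules, by 12.1 kcal/mol. Low modes are the next choice. Their treatment puts the saddle point at a barrier of 16.0 kcal/mol in free energy (low modes after Grimme, 1 atm) above the separated molecules at ωB97M-V/def2-TZVP//B3LYP-D3(BJ)/ma-def2-SVP (with p functions on hydrogen) in a conductor-like polarizable continuum model of water. Last comes the standard state. The two free-energy values at that state are a barrier of 12.6 kcal/mol in free energy (harmonic, 1 M) above the separated molecules at ωB97M-V/def2-TZVP//B3LYP-D3(BJ)/ma-def2-SVP (with p functions on hydrogen) in a conductor-like polarizable continuum model of water and a barrier of 14.1 kcal/mol in free energy (low modes after Grimme, 1 M) above the separated molecules at ωB97M-V/def2-TZVP//B3LYP-D3(BJ)/ma-def2-SVP (with p functions on hydrogen) in a conductor-like polarizable continuum model of water.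

Now the zero. So far every number has started from the separated molecules. The two partners also form a complex at the reactant end of the path, and that minimum is a starting point of its own. How far apart do the two zeros lie? Counted from the complex of the two partners the barrier in electronic energy at B3LYP-D3(BJ)/ma-def2-SVP (with p functions on hydrogen) in a conductor-like polarizable continuum model of water is 5.7 kcal/mol higher than counted from the separated molecules. The depth of the complex is no sharp number here: in a double-zeta basis close partners borrow each other's basis functions, and that lowers both the complex and the transition state by a few kcal/mol against the separated molecules. Now the same saddle point, seen from the complex. Electronic energy places it at a barrier of 7.8 kcal/mol in electronic energy above the complex of the two partners at ωB97M-V/def2-TZVP//B3LYP-D3(BJ)/ma-def2-SVP (with p functions on hydrogen) in a conductor-like polarizable continuum model of water. The harmonic free-energy value from this zero is a barrier of 9.8 kcal/mol in free energy (harmonic, 1 atm) above the complex of the two partners at ωB97M-V/def2-TZVP//B3LYP-D3(BJ)/ma-def2-SVP (with p functions on hydrogen) in a conductor-like polarizable continuum model of water. With the low modes treated as before, the count stands at a barrier of 8.7 kcal/mol in free energy (low modes after Grimme, 1 atm) above the complex of the two partners at ωB97M-V/def2-TZVP//B3LYP-D3(BJ)/ma-def2-SVP (with p functions on hydrogen) in a conductor-like polarizable continuum model of water.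

Where does the step lead? The step ends with a -7.5 kcal/mol reaction energy in electronic energy between the minima at the two ends of the path at ωB97M-V/def2-TZVP//B3LYP-D3(BJ)/ma-def2-SVP (with p functions on hydrogen) in a conductor-like polarizable continuum model of water. The path also shows a -7.5 kcal/mol reaction energy in electronic energy between the minima at the two ends of the path at B3LYP-D3(BJ)/ma-def2-SVP (with p functions on hydrogen) in a conductor-like polarizable continuum model of water.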